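A: The forecaster thought at once of a carboxyl group handed from one nitrogen of an amidine to the other. It reasoned that both nitrogens keep the same kind of partner on either side of the step.

B: Let me read the drawing myself. The reactant is `[H]/[N:2]=[C:4](\O)[N:3](C)[C:9](=O)O` and the product is `C/[N:3]=[C:4](\O)[NH:2][C:9](=O)O`. N3 carries the methyl group in both. In the reactant C9 is bonded to N3, in the product to N2.

A: Yes. N3-C9 breaks and C9-N2 forms. The double bond at C4 is drawn to N2 in the reactant and to N3 in the product. The reacting atoms N2, C4, N3 and C9 make a ring of four atoms at the transition state.

B: What did the forecaster make of that ring?

A: The forecaster pictured C9 held by both nitrogens at once. It reasoned that the lone pair on N2 could not reach C9 from a good direction in so small a ring, and it expected poor overlap there. The forecaster concluded that the barrier should be high. It thought that the electron-rich nitrogen would take something off it.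

B: And where did it place the transition state?

A: The forecaster argued that a step so even in its partners should have a central transition state. It expected the two bonds to C9 to be almost equal in length and stretched beyond a single bond, and it guessed that C9-N2 would be the slightly longer one.

B: Now the calculation, geometry to begin with.

A: The saddle point shows lengths of 1.69 Å for C9-N2 and 1.68 Å for N3-C9 at the transition state.

B: For the bond orders I need the convention.

A: Here it is: the bond orders are of Wiberg's kind, in the IAO basis and the charges are IAO charges, at B3LYP-D3(BJ)/def2-SVP on the data set's geometries. The calculation gives a C9-N2 bond order of 0.62 at the transition state and an N3-C9 bond order of 0.60. Inside the amidine it gives an N3-C4 bond order of 1.43 and a C4-N2 bond order of 1.31.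

B: How far has each bond to C9 come?

A: On that: C9-N2 has made 59% of its change in bond order, and N3-C9 has made 42% of its change in bond order. On the average: the two forming and breaking bonds have made 50% of their change in bond order on average.

B: How high is the barrier, and by what convention?

A: The convention is this: unless something else is named, an energy here is an electronic energy at B3LYP-D3/TZVP in the gas phase, and a barrier is counted from the reactant as the data set optimised it on its own. The energies are the RGD1 data set's own, at B3LYP-D3/TZVP; the set assigned the saddle point to this reaction with a trained classifier and reports no path followed from it at a DFT level; bond orders and charges are ours, at B3LYP-D3(BJ)/def2-SVP on the data set's geometries. The calculation gives a 43.2 kcal/mol barrier in electronic energy at B3LYP-D3/TZVP in the gas phase (above the reactant as the data set optimised it on its own).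

B: And the two sides against each other?

A: The calculation gives a reaction energy of -5.1 kcal/mol in electronic energy at B3LYP-D3/TZVP in the gas phase (between the molecules of the two sides, each as the data set optimised it on its own). For the way back it gives a reverse barrier of 48.2 kcal/mol in electronic energy at B3LYP-D3/TZVP in the gas phase (above the product as the data set optimised it on its own).

B: Then the verdicts, item by item. The barrier?

A: On the barrier, the blind forecast of 38.0 kcal/mol for the barrier in electronic energy at B3LYP-D3/TZVP in the gas phase (above the reactant as the data set optimised it on its own) came out 5.2 kcal/mol too low.

B: The position of the transition state?

A: On the position, the blind forecast that the transition state would be central holds: the transition state is central.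

B: The forming bond?

A: On its length, the blind forecast of 1.92 Å for C9-N2 at the transition state came out 0.23 Å too long.

B: The breaking bond?

A: On its length, the forecast of 1.88 Å for N3-C9 came out 0.20 Å too long.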